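The question is which bonds form and which change between the labelled atoms of `O=c1o[cH:2][cH:4][cH:3][c:1]1C(F)(F)F.C[C:5]#[C:9]Br>>C[C:5]1=[C:9](Br)[C@@H:2]2OC(=O)[C@@:1]1(C(F)(F)F)[CH:3]=[CH:4]2`. On the left, the trifluoromethyl group sits on C1, and the carbonyl carbon stands next to it in the ring. C2 carries one hydrogen and is bonded to the ring oxygen. C3 and C4 each carry one hydrogen and link C1 to C2 through the carbon side of the ring. In the second molecule, C5 bears a methyl group, C9 bears a bromine atom, and a triple bond joins the two. As drawn, from left to right, this step is a Diels-Alder reaction of a 2-pyrone with an alkyne. The pyrone is a six-membered ring of five carbons and one oxygen. The right side holds a single molecule, a bicyclic lactone. The bond C1-C5 forms, joining the methyl-bearing alkyne carbon to the carbon with the trifluoromethyl group. The bond C2-C9 forms, joining the bromine-bearing alkyne carbon to the carbon on the ring oxygen. No pair of atoms bonded on the left stands apart on the right. The triple bond C5-C9 becomes a double bond. C1-C3 drops to a single bond, C4-C2 drops to a single bond, and C3-C4 rises to a double bond. C1 now has four carbon neighbours, and C2 has a hydrogen, the oxygen and two carbons. These two atoms are bridgeheads, both stereocentres as drawn, linked by three two-atom bridges: C3 and C4, C5 and C9, and the carbonyl carbon with the ring oxygen. The energies are electronic, in the gas phase; reaction energies are differences between the separate, relaxed molecules of the two sides; one set of geometries, optimised at B3LYP-D3(BJ)/def2-SVP, serves both levels. For this step the calculation gives a reaction energy of -38.1 kcal/mol at M06-2X/def2-TZVP and of -43.6 kcal/mol at ωB97M-V/def2-TZVP; that is a shift of -5.5 kcal/mol. For this class (389 counted steps), the same change of level shifts the reaction energy by -4.9 kcal/mol in the median, by -5.9 kcal/mol to -4.3 kcal/mol in eight of ten; among those counted, this step lies inside that span. For a further step of this class, its reaction energy at M06-2X/def2-TZVP less 4.9 kcal/mol stands for the one at ωB97M-V/def2-TZVP; 1.0 kcal/mol is the margin, as far as that span reaches from the median; that margin is on the change of level alone. Applied to this step, the rule turns -38.1 kcal/mol into -43.0 kcal/mol (less 4.9 kcal/mol), against -43.6 kcal/mol at ωB97M-V/def2-TZVP, 0.6 kcal/mol away, inside the margin.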